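I read the drawing. `CC(=O)O/[CH:2]=[CH:5]/[CH:8]=[CH:6]/CCC[CH:3]=[CH2:4]>>CC(=O)O[C@@H:2]1[CH2:4][C@H:3]2CCC[C@@H:6]2[CH:8]=[CH:5]1` C2 carries the ester group through its oxygen. C2 is double-bonded to C5, C5 is singly bonded to C8, and C8 is double-bonded to C6. C6 carries a chain of three methylene groups. That chain ends at C3, and C3 is double-bonded to the terminal carbon C4.

As drawn, from left to right, this step is an intramolecular Diels-Alder reaction.

Now I commit to the bonds. Two bonds must form: C6-C3 and C2-C4. C8-C5 rises to a double bond. C5-C2 drops to a single bond. C6-C8 drops to a single bond. C3-C4 drops to a single bond. The product has a six-membered ring fused to a five-membered ring. The ring fusion at this saddle point is trans.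

What would the structures alone suggest? The forecaster reasoned that the ester oxygen would enrich the diene and lower the barrier somewhat against a bare diene. The forecaster judged the terminal alkene to be unactivated, and it expected no strong donor-acceptor pairing. It reasoned that proximity through the tether would carry the step. The forecaster pictured two pi bonds turning into two sigma bonds, and it expected an exothermic reaction. It expected the new five-membered ring to take back some of that energy.

Now I turn to the energies. The setting, unless another is named: electronic energy, ωB97M-V/def2-TZVP//B3LYP-D3(BJ)/def2-SVP, the gas phase, with a barrier measured from the reactant at its lowest located minimum. The saddle point gives a barrier that comes to 26.5 kcal/mol above the reactant at its lowest located minimum, in electronic energy at ωB97M-V/def2-TZVP//B3LYP-D3(BJ)/def2-SVP in the gas phase. The blind forecast of 25.0 kcal/mol for the barrier in electronic energy above the reactant at its lowest located minimum at ωB97M-V/def2-TZVP//B3LYP-D3(BJ)/def2-SVP in the gas phase came out 1.5 kcal/mol too low, which counts as a hit.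

I hold the geometries and change only the level. With the saddle point and the minima on both sides kept as optimised at B3LYP-D3(BJ)/def2-SVP, the barrier in electronic energy above the reactant at its lowest located minimum in the gas phase comes to 22.1 kcal/mol at B3LYP-D3(BJ)/def2-SVP, 28.5 kcal/mol at B3LYP/6-31G(d), 21.7 kcal/mol at PBE0-D3(BJ)/def2-TZVP, 28.4 kcal/mol at ωB97X-D/def2-TZVP and 26.5 kcal/mol at ωB97M-V/def2-TZVP. I take the comparisons one at a time. Set against B3LYP-D3(BJ)/def2-SVP, B3LYP/6-31G(d)//B3LYP-D3(BJ)/def2-SVP raises the barrier, counted from the reactant at its lowest located minimum, by 6.4 kcal/mol; both barriers are in electronic energy in the gas phase. Second comparison: set against B3LYP-D3(BJ)/def2-SVP, ωB97X-D/def2-TZVP//B3LYP-D3(BJ)/def2-SVP raises the barrier, counted from the reactant at its lowest located minimum, by 6.3 kcal/mol; both barriers are in electronic energy in the gas phase. And the third: set against B3LYP-D3(BJ)/def2-SVP, PBE0-D3(BJ)/def2-TZVP//B3LYP-D3(BJ)/def2-SVP moves the barrier, counted from the reactant at its lowest located minimum, by 0.4 kcal/mol: the two values count as about the same; both barriers are in electronic energy in the gas phase.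

Where does the step lead? The step has a reaction energy of -36.4 kcal/mol between the reactant and the product, each at its lowest located minimum, in electronic energy at ωB97M-V/def2-TZVP//B3LYP-D3(BJ)/def2-SVP in the gas phase. The blind forecast of -40.0 kcal/mol for the reaction energy in electronic energy between the reactant and the product, each at its lowest located minimum at ωB97M-V/def2-TZVP//B3LYP-D3(BJ)/def2-SVP in the gas phase came out 3.6 kcal/mol too low. The path has a reaction energy of -39.3 kcal/mol between the minima at the two ends of the path, in electronic energy at ωB97M-V/def2-TZVP//B3LYP-D3(BJ)/def2-SVP in the gas phase. I also note a reaction energy of -33.9 kcal/mol between the minima at the two ends of the path, in electronic energy at B3LYP-D3(BJ)/def2-SVP in the gas phase.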